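Which bonds have to be made and broken in `CC[C:5](=[O:3])/[C:9](Br)=[C:4](/C)[O:7][SiH:6](C)C>>CC/[C:5]([O:3][SiH:6](C)C)=[C:9](\Br)[C:4](C)=[O:7]`? The step drawn here, read from left to right, is a 1,5-shift of a silyl group between the two oxygens of a silyl enol ether of a 1,3-dicarbonyl compound.

Which bonds are these, by label? The bond to be made is O3-Si6 and the bond to be broken is O7-Si6. These are the only two bonds that appear or vanish. Si6 leaves O7 and arrives at O3, while the five atoms O3, C5, C9, C4 and O7 stay linked in one open chain with an oxygen at each end.

What does the reactant look like along that chain? C5 bears an ethyl group and is doubly bonded to O3, a carbonyl oxygen with no silicon on it. A single bond joins C5 to C9. C9 bears a bromine atom and is doubly bonded to C4. C4 bears a methyl group and is singly bonded to O7, and O7 carries Si6.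

What sits at the silicon? Si6 bears one hydrogen and two methyl groups, and it keeps all three in the product. The bromine atom on C9, the ethyl group on C5 and the methyl group on C4 also stay where they are.

What is new in the product? O3-Si6 is its new bond, and O3-C5 drops to a single bond, so O3 is now a silyl ether oxygen. C5-C9 rises to a double bond and C9-C4 drops to a single bond. C4-O7 rises to a double bond, so O7 is now the carbonyl oxygen, with no silicon on it.

Counted from the reactant at its lowest located minimum: electronic energies, gas phase, geometries from B3LYP-D3(BJ)/def2-SVP throughout. This step's barrier is 6.8 kcal/mol at B3LYP/def2-SVP and 6.4 kcal/mol at B3LYP-D3(BJ)/def2-SVP: it moves by -0.4 kcal/mol. Its class, 49 steps computed alike, has a median of -0.3 kcal/mol for that change, with eight of ten from -0.8 kcal/mol to +0.5 kcal/mol: this step lies inside that span. Between B3LYP/def2-SVP and B3LYP-D3(BJ)/def2-SVP the class's median move is small, -0.3 kcal/mol: on a next step of this class computed alike it is the allowance that counts: 0.8 kcal/mol around the barrier at B3LYP/def2-SVP with the median added, as in eight of ten or more of these steps. Tried on this step: 6.5 kcal/mol expected, 6.4 kcal/mol found at B3LYP-D3(BJ)/def2-SVP: off by 0.1 kcal/mol, inside the allowance.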